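Drawn structures first: `c1(=C\c2c(ccc(F)c2)C)/[nH]c(/c(n(C[CH:2]=[CH2:9])c1=O)=C\c1ccccc1OC)=O.C1CCC(CC1)[C:7]#[N+:5][O-:6]>>O(c1ccccc1/C=c1/n(c(/c([nH]c1=O)=C\c1c(ccc(c1)F)C)=O)C[C@H:2]1[CH2:9][C:7](=[N:5][O:6]1)C1CCCCC1)C`.

Left of the arrow, the substrate has a six-membered ring with two ring nitrogens and two carbonyl groups. One ring nitrogen bears a hydrogen. The other bears a methylene, and that methylene carries the alkene, with C2 as its internal carbon and C9 as its terminal carbon. Each of the remaining ring carbons has a double bond out to a carbon bearing an aryl ring: one aryl ring has a methoxy group, the other a fluorine and a methyl group. The partner is the cyclohexyl nitrile oxide. Its C7 bears the cyclohexyl group and is drawn triple-bonded to N5, with a positive charge on N5 and a negative charge on O6. In the product, C9-C7 and C2-O6 are new bonds, C9-C2 is a single bond and C7-N5 is a double bond. The product has a new five-membered ring holding one oxygen and one nitrogen, bonded to each other.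

The drawing shows a cycloaddition of a nitrile oxide to a terminal alkene.

The forecaster saw the structures, the bonds that change, the method and what was asked, and no number. The forecaster reasoned that the methylene would cut the alkene off from the ring, so the ring should exert only a mild pull. It reasoned that the terminal C9 would reach C7 easily. That bond should also contribute more of the stabilising orbital overlap, so C9-C7 should be the tighter contact. C2-O6 should be the looser contact, since the oxygen would be reaching toward the more substituted carbon. For the barrier, the forecaster assumed that the nitrile oxide would lie against the large conjugated substrate and gain attraction there. It expected part of that attraction to be lost at the compact transition state. The forecaster reasoned that the dipole would have to bend, and that a strong release of energy would keep the intrinsic barrier down. It judged that the lost attraction would add to that figure.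

The neural network potential OrbMol v2 supplied both geometries and energies. The potential was trained to match ωB97M-V/def2-TZVPD. Energies and geometries both include a correction from a small network trained on like steps at the potential's target DFT level. Counting starts at the partners' complex, in gas-phase electronic energy.

Energies next. The step comes with an energy change of -38.3 kcal/mol between the path's two minima. For the height of the transition state, the computation finds a barrier that comes to 20.7 kcal/mol; the blind forecast of 14.5 kcal/mol for the barrier lies 6.2 kcal/mol under the calculated value. Only one starting conformer and arrangement of the partners was followed.

Now the bonds. GFN2-xTB provided the Wiberg bond orders and the charges. The alkene and nitrile oxide bonds show a bond order of 1.67 for C9-C2 at the saddle point, a bond order of 2.10 for C7-N5 and a bond order of 1.34 for N5-O6. The new bonds show a bond order of 0.30 for C9-C7 and a bond order of 0.20 for C2-O6.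

Then the distances. The new carbon-carbon bond has C9-C7 at 1.50 Å in the path's last minimum. The same pair of atoms shows C9-C7 of length 2.10 Å in the transition state; the guess of 2.22 Å for C9-C7 is 0.12 Å longer than the calculated value. On the oxygen side, the computed structures give C2-O6 at 1.44 Å at the product end. That contact comes with C2-O6 of length 2.31 Å in the transition structure; the forecast of 2.40 Å for C2-O6 is 0.09 Å longer than the calculated value.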